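Bonds to make and break in `CC[B:1](CC)[CH2:2][C:9](C1CC1)=[O:6]>>CC[B:1](CC)[O:6][C:9](C1CC1)=[CH2:2]`: B1-O6 forms and B1-C2 breaks. As drawn, from left to right, this step is a 1,3-shift of boron from carbon to oxygen in an alpha-boryl ketone. The reactant is a ketone: C9 is the carbonyl carbon, double-bonded to O6, with a cyclopropyl group on one side and the methylene carbon C2 on the other. C2 bears two hydrogens and is singly bonded to both C9 and B1, and that places boron on the carbon next to the carbonyl. B1 is three-coordinate: besides C2 it holds two ethyl groups. O6 is terminal, bonded to C9 alone, and the drawing has no formal charges. Note for later: B1, C2, C9 and O6 make an open chain, with boron and oxygen at its two ends. In the product, B1 bears O6 in place of C2. C2-C9 rises to a double bond, and C2 is now a terminal methylene. C9-O6 drops to a single bond, and O6 now bridges C9 and B1. The product is a boron enolate. Barriers from the reactant at its lowest located minimum, in electronic energy, in the gas phase, on geometries optimised at B3LYP-D3(BJ)/def2-SVP. This step's barrier is 9.4 kcal/mol at B3LYP/def2-SVP and 9.3 kcal/mol at B3LYP-D3(BJ)/def2-SVP: it moves by -0.1 kcal/mol. The moves of 88 steps computed alike in its class have the median +0.9 kcal/mol; eight of ten moves range from 0.0 kcal/mol to +2.4 kcal/mol: this step lies under the lower end of that span. In size the class's median move, +0.9 kcal/mol, stays under the allowance, so the allowance matters more; what carries over to a next step computed alike is the barrier at B3LYP/def2-SVP plus the class's median, with an allowance of 1.5 kcal/mol, as an estimate of the barrier at B3LYP-D3(BJ)/def2-SVP: of the steps counted, eight of ten or more bear that out. The bare distance between this step's two barriers is 0.1 kcal/mol; the sum comes to 10.3 kcal/mol with the median, 1.0 kcal/mol away: within the allowance; on this step the median added makes the miss larger, not smaller; the allowance is the greater distance from the median to an end of the span, so a step past the end nearer the median may still lie within it. The 88 steps counted do not include this step.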